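`COC(=O)[C@H]1[C@H](C(C)=O)[C@@:8]2(C)[N:1]=[N:7][C@@H:3]1[N:4]=[N:6]2>>COC(=O)[C@H]1[C@H](C(C)=O)[C:8](C)=[N:1][N:7]=[CH:3]1.[N:4]#[N:6]`

`COC(=O)[C@H]1[C@H](C(F)(F)F)[C@@:8]2(C)[N:1]=[N:7][C@@H:3]1[N:4]=[N:6]2>>COC(=O)[C@H]1[C@H](C(F)(F)F)[C:8](C)=[N:1][N:7]=[CH:3]1.[N:4]#[N:6]`

One class holds both reactions shown: taken from left to right as drawn, either one is a retro-Diels-Alder loss of dinitrogen from the bridged adduct of an azine and an alkene or allene.

Same in both reactions: a bridged bicycle with C8 and C3 as its bridgeheads, joined by three two-atom bridges, namely N7-N1, N6-N4 and a pair of unlabelled ring carbons. Both nitrogen bridges are drawn with a nitrogen-nitrogen double bond. C8 carries a methyl group, C3 a hydrogen, and a methyl ester sits on the bridge carbon bonded to C3.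

Left-hand side, for the acetyl member and the trifluoromethyl member alike: one molecule, this bicycle. Right-hand side: two molecules, dinitrogen and a six-membered ring. The ring runs through C8, N1, N7, C3 and the two bridge carbons; the dinitrogen is N4 and N6. Bonds gone from the left-hand side: C8-N6 breaks and N4-C3 breaks. Bonds the right-hand side has in their place: C8-N1 rises to a double bond, C3-N7 rises to a double bond, and N6-N4 rises to a triple bond. N7-N1 drops to a single bond.

The one changed group: an acetyl group in the acetyl member, a trifluoromethyl group in the trifluoromethyl member. On both sides of the reaction it sits on the bridge carbon bonded to C8, which puts it next to an atom whose bonds change. Between that carbon and C3 stands the ester-bearing carbon.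

Neither the kind of energy nor the medium changes: each number is an electronic reaction energy in the gas phase; one definition serves both members: right-hand side less left-hand side, taken between the separate, relaxed molecules of the two sides; structures are not part of the comparison: reactants and products are those optimised at B3LYP-D3(BJ)/def2-SVP for both levels; a difference of 1.0 kcal/mol or less is too close to call; above that, the lower reaction energy is the more negative or less positive one.

The acetyl member's reaction energy at M06-2X/def2-TZVP amounts to -40.7 kcal/mol, the trifluoromethyl member's to -39.1 kcal/mol: the acetyl member is lower in reaction energy by 1.6 kcal/mol.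

At ωB97M-V/def2-TZVP the reaction energy of the acetyl member is -38.1 kcal/mol and that of the trifluoromethyl member -36.9 kcal/mol: a difference of 1.2 kcal/mol, and the acetyl member lies lower.

Subtracting the acetyl member's reaction energy from the trifluoromethyl member's gives the energy of a formal exchange: the trifluoromethyl member's reaction forwards, the acetyl member's backwards.

Putting ωB97M-V/def2-TZVP in place of M06-2X/def2-TZVP shifts the acetyl member's reaction energy by +2.6 kcal/mol and the trifluoromethyl member's by +2.2 kcal/mol; with its sign, the difference is +1.6 kcal/mol before and +1.2 kcal/mol after the change, 0.4 kcal/mol apart.

For this class the count runs over 416 pairs, which draw on 385 reactions: a reaction energy shifts by 2.0 kcal/mol in the median, a difference by 0.2 kcal/mol (sizes only); eight in ten differences change by 0.3 kcal/mol at most; of 201 pairs with a lower member at M06-2X/def2-TZVP, that member is still the lower at ωB97M-V/def2-TZVP in 183, the other one in none, and the call is too close in 18; this pair is one of the pairs counted for the class.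

Given a further pair from this class, estimate the difference at ωB97M-V/def2-TZVP by the one at M06-2X/def2-TZVP; eight times out of ten the two lie within 0.3 kcal/mol; in 183 of the 201 ranked pairs the lower member stays the same; for a single reaction energy the median shift is 2.0 kcal/mol: at least twice a difference's 0.2 kcal/mol; the accuracy of either level is not what these counts test.

Held against that rule, this pair's difference changes by 0.4 kcal/mol, outside the rule's 0.3 kcal/mol; at M06-2X/def2-TZVP as at ωB97M-V/def2-TZVP, the lower reaction energy belongs to the acetyl member.

How often such an estimate holds was counted on some computed cases of the class; for further cases it may hold less often.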